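`CC[N:8]=[N+:2]=[N-:1].C[C:6](C)=[CH:5][N+](=O)[O-]`

Question: how high is the barrier for the addition of four azides to one nitro-bearing alkene, and which other computed quantities differ from member to member?

The one position that varies is the group on N8, and the groups tried there are ethyl, methylsulfonyl, methoxymethyl and allyl. The reaction of the ethyl member is drawn as `CC[N:8]=[N+:2]=[N-:1].C[C:6](C)=[CH:5][N+](=O)[O-]>>CC[N:8]1[N:2]=[N:1][C@H:5]([N+](=O)[O-])[C:6]1(C)C`. The other azides carry their group at the same atom: `CS(=O)(=O)[N:8]=[N+:2]=[N-:1]` in the methylsulfonyl member, `COC[N:8]=[N+:2]=[N-:1]` in the methoxymethyl member and `C=CC[N:8]=[N+:2]=[N-:1]` in the allyl member. The alkene `CC(C)=C[N+](=O)[O-]` is common to all four.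

All members share the same changes as drawn. Two bonds form, N8-C6 and N1-C5. N8 is the azide nitrogen that bears the varied group, N1 is the nitrogen at the other end of the chain, and N2 stands between them. C6 carries two methyl groups, and C5 carries the nitro group and one hydrogen. C6-C5 and N8-N2 each drop to a single bond. The new ring holds five atoms: N8, N2, N1, C5 and C6.

The difference between the members sits directly on a reacting atom, N8. Three members are alike as drawn at that point: in the ethyl, methoxymethyl and allyl members, a methylene carbon is bonded to N8. Beyond that methylene carbon comes a carbon in the ethyl member, an oxygen in the methoxymethyl member and the carbon of a double bond in the allyl member. The methylsulfonyl member forms a group of its own: sulfur is bonded to N8, and that sulfur bears two oxygens and a methyl group.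

Three things are open. How high is the barrier in each member? What is the reaction energy in each? And what do the two new bonds and the charges look like at the transition state?

Take the barriers. Unless something else is named, barriers are counted from the separated molecules and given in electronic energy, in the gas phase, at ωB97M-V/def2-TZVP//B3LYP-D3(BJ)/def2-SVP. A pair from the two groups of drawn structures comes at the start: the barrier in electronic energy above the separated molecules at ωB97M-V/def2-TZVP//B3LYP-D3(BJ)/def2-SVP in the gas phase for the ethyl member, 17.8 kcal/mol, and that for the methylsulfonyl member, 18.8 kcal/mol, are about the same. Next comes a barrier for the methoxymethyl member of 18.6 kcal/mol in electronic energy above the separated molecules at ωB97M-V/def2-TZVP//B3LYP-D3(BJ)/def2-SVP in the gas phase. Beside these stands a barrier for the allyl member of 17.6 kcal/mol in electronic energy above the separated molecules at ωB97M-V/def2-TZVP//B3LYP-D3(BJ)/def2-SVP in the gas phase. Over the four, the calculation finds a range of 1.2 kcal/mol between the lowest and the highest value of the barrier in electronic energy above the separated molecules at ωB97M-V/def2-TZVP//B3LYP-D3(BJ)/def2-SVP in the gas phase in the series.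

Now the reaction energies, each of which compares the drawn ring with the two starting molecules. The ethyl azide and the alkene give a reaction energy of -29.2 kcal/mol in electronic energy between the separate, relaxed molecules of the two sides at ωB97M-V/def2-TZVP//B3LYP-D3(BJ)/def2-SVP in the gas phase for the ethyl member. With sulfur on N8, the computed value is a reaction energy of -27.1 kcal/mol in electronic energy between the separate, relaxed molecules of the two sides at ωB97M-V/def2-TZVP//B3LYP-D3(BJ)/def2-SVP in the gas phase for the methylsulfonyl member. With an oxygen in the group on N8, the ring comes out at a reaction energy of -31.0 kcal/mol in electronic energy between the separate, relaxed molecules of the two sides at ωB97M-V/def2-TZVP//B3LYP-D3(BJ)/def2-SVP in the gas phase for the methoxymethyl member. With a double bond in that group, there is a reaction energy of -30.0 kcal/mol in electronic energy between the separate, relaxed molecules of the two sides at ωB97M-V/def2-TZVP//B3LYP-D3(BJ)/def2-SVP in the gas phase for the allyl member.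

The transition state is the next subject. By bond order is meant the Wiberg bond order in the IAO basis, by charge the IAO charge, at B3LYP-D3(BJ)/def2-SVP. As for its position on the path, the transition state is early in all four members. How long is N8-C6 there in each member? In rising order of the length of N8-C6 at the transition state: the allyl member, 2.07 Å, and the ethyl member, 2.07 Å, and the methoxymethyl member, 2.07 Å, about the same; the methylsulfonyl member, 2.12 Å. How does that bond compare with N1-C5 within each member? For the member with sulfur on N8, N8-C6 at the transition state of the methylsulfonyl member, 2.12 Å, and N1-C5, 2.13 Å, are about the same, and N1-C5 and N8-C6 are about equally far along at the transition state of the methylsulfonyl member. The three members with a methylene carbon on N8 are taken up in turn. N1-C5 at the transition state of the ethyl member, 2.17 Å, is longer than N8-C6, 2.07 Å. N1-C5 at the transition state of the methoxymethyl member, 2.16 Å, is longer than N8-C6, 2.07 Å. N8-C6 at the transition state of the allyl member, 2.07 Å, is shorter than N1-C5, 2.18 Å.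

What charges do the reacting atoms carry at that point? The atom that bears the varied group is the place to start. In rising order of the charge on N8 at the transition state: the methylsulfonyl member, -0.46 e; the methoxymethyl member, -0.22 e; the allyl member, -0.19 e, and the ethyl member, -0.19 e, about the same. At the other end of the azide chain stands N1. In rising order of the charge on N1 at the transition state: the allyl member, -0.15 e, and the ethyl member, -0.15 e, and the methoxymethyl member, -0.14 e, about the same; the methylsulfonyl member, -0.11 e. The two alkene carbons remain, taken member by member. The optimised structures have C6 with a charge of 0.09 e at the transition state of the ethyl member and C5 with a charge of -0.14 e. Then there is C6 with a charge of 0.12 e at the transition state of the methylsulfonyl member and C5 with a charge of -0.13 e. The third pair is C6 with a charge of 0.10 e at the transition state of the methoxymethyl member and C5 with a charge of -0.14 e. The fourth pair is C6 with a charge of 0.10 e at the transition state of the allyl member and C5 with a charge of -0.15 e.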